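A: Here is the pair as drawn. The hydrogen member is `[H]/[N:7]=[CH:3]/CC(C)[CH2:5][NH2:4]>>[H]/[N:4]=[CH:5]/C(C)C[CH2:3][NH2:7]`, the amino member `[H]/[N:7]=[CH:3]/CC(C)[CH:5](N)[NH2:4]>>[H]/[N:4]=[C:5](\N)C(C)C[CH2:3][NH2:7]`. In both, C5 carries the amine nitrogen N4 and the hydrogen H5, and C3 is doubly bonded to N7 at the other side of the chain.

B: What is changed, and where does it sit?

A: One hydrogen on C5 is replaced by an amino group. It stands directly on a reacting atom. C5-H5 breaks and N4-H4 breaks, C3-H5 forms and N7-H4 forms, and the six reacting atoms make up a ring at the saddle point.

B: What would one say from the structures alone?

A: The forecaster reasoned that H5 would behave like a hydride handed to C3. It reasoned that C5 should then take on positive character, which two nitrogen lone pairs should support better than one. The forecaster argued that the product of the amino member should profit from the remaining amino group next to the new double bond. It expected the amino member to have the lower barrier by a moderate margin.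

B: The conventions, please.

A: Here energies are given in electronic energy at B3LYP-D3/TZVP in the gas phase, unless something else is named, and a barrier is counted from the reactant as the data set optimised it on its own. The energies are the RGD1 data set's own, at B3LYP-D3/TZVP; the set assigned each saddle point to its reaction with a trained classifier and reports no path followed from any of them at a DFT level; bond orders and charges are ours, at B3LYP-D3(BJ)/def2-SVP on the data set's geometries.

B: Which member, then?

A: On the two barriers: the blind forecast that the amino member would have the lower barrier holds: the barrier in electronic energy at B3LYP-D3/TZVP in the gas phase (above the reactant as the data set optimised it on its own) for the amino member, 42.0 kcal/mol, is lower than that for the hydrogen member, 47.7 kcal/mol. The calculation gives the difference directly: the barrier in electronic energy at B3LYP-D3/TZVP in the gas phase (above the reactant as the data set optimised it on its own) of the amino member lies 5.7 kcal/mol below that of the hydrogen member.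

B: And the size of the gap?

A: On that gap: the blind forecast of 5.0 kcal/mol for the gap by which the amino member would lie below the other, both barriers taken in electronic energy at B3LYP-D3/TZVP in the gas phase (above the reactant as the data set optimised it on its own), came out 0.7 kcal/mol too small, which counts as a hit.

B: Where do the two steps come out in energy?

A: According to the calculation, the reaction energy in electronic energy at B3LYP-D3/TZVP in the gas phase (between the molecules of the two sides, each as the data set optimised it on its own) for the hydrogen member, -0.4 kcal/mol, is higher than that for the amino member, -12.7 kcal/mol.

B: Now the saddle points. The new group stands on C5. I would ask about C5-H5.

A: The calculation finds that C5-H5 at the transition state of the hydrogen member, 1.31 Å, is shorter than that bond at the transition state of the amino member, 1.58 Å. For the partner bond of H5, C3-H5 at the transition state of the amino member, 1.29 Å, is shorter than that bond at the transition state of the hydrogen member, 1.51 Å.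

B: And the hydrogen between the nitrogens?

A: The calculation finds that N4-H4 at the transition state of the amino member, 1.10 Å, is shorter than that bond at the transition state of the hydrogen member, 1.43 Å, and N7-H4 at the transition state of the amino member, 1.62 Å, is longer than that bond at the transition state of the hydrogen member, 1.18 Å.

B: How far has each bond come?

A: A word on terms: by bond order is meant the Wiberg bond order in the IAO basis, by charge the IAO charge, at B3LYP-D3(BJ)/def2-SVP on the data set's geometries. In the calculation, at the transition state of the hydrogen member, N4-H4 is further along than C5-H5, and at the transition state of the hydrogen member, C3-H5 is less advanced than N7-H4.

B: And the other member?

A: There the calculation says that at the transition state of the amino member, C5-H5 is further along than N4-H4, and at the transition state of the amino member, C3-H5 is further along than N7-H4. For the pair as a whole, the transition state is central in both members.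

B: The charge on C5 is the one to look at next.

A: The calculation gives this comparison: the charge on C5 at the transition state of the hydrogen member, -0.04 e, is more negative than that at the transition state of the amino member, 0.24 e. For the hydrogen itself, the charge on H5 at the transition state of the hydrogen member, 0.05 e, is more positive than that at the transition state of the amino member, 0.02 e. At the receiving nitrogen, the charge on N7 at the transition state of the hydrogen member, -0.45 e, is more positive than that at the transition state of the amino member, -0.58 e.

B: Which distance at the transition state goes along with the barrier here?

A: In this pair the lower barrier in electronic energy at B3LYP-D3/TZVP in the gas phase goes with the shorter C3-H5 distance at the transition state.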